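`C[C:3]1=[C:2](F)[CH2:1][N:4]=[N:5][CH2:7]1>>C[C:3]([C:2](F)=[CH2:1])=[CH2:7].[N:4]#[N:5]`

`C[C:3]1=[C:2](c2ncco2)[CH2:1][N:4]=[N:5][CH2:7]1>>C[C:3]([C:2](c1ncco1)=[CH2:1])=[CH2:7].[N:4]#[N:5]`

Each of the two reactions drawn here, read from left to right, is a retro-Diels-Alder loss of dinitrogen from a 3,6-dihydropyridazine to a diene.

The single change between the two structures lies on C2, which carries a fluorine atom in the fluoro member and an oxazol-2-yl group in the oxazol-2-yl member. That group is a five-membered ring of three carbons, one nitrogen and one oxygen, joined to C2 through the carbon between its nitrogen and oxygen. Everything else is common to the two reactants: a six-membered ring of four carbons and two adjacent nitrogens, with a methyl group on C3. Around the ring the atoms run C1, C2, C3, C7, N5, N4, with double bonds at C2-C3 and N5-N4 and methylene carbons at C1 and C7. In both reactions two bonds break, C1-N4 and C7-N5, and no bond forms between atoms that were previously unbonded. C1-C2 and C3-C7 each rise to a double bond, C2-C3 drops to a single bond, and N5-N4 rises to a triple bond. The changed group sits on C2, an atom that keeps all its neighbours, directly next to C1, whose bond to N4 breaks. The products are dinitrogen, from N4 and N5, and an open-chain diene whose carbon chain runs C1, C2, C3, C7, with the methyl group on C3 and the fluorine atom or the oxazol-2-yl group on C2.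

Both kinds of energy rest on the geometries computed at B3LYP-D3(BJ)/def2-SVP, and the harmonic frequencies are computed there too; the level B3LYP-D3(BJ)/def2-SVP and the gas phase apply to every barrier here; a barrier means, for both members, the height above the reactant at its lowest located minimum; which barrier is the lower is said only for gaps over 1.0 kcal/mol; to get the zero-point-corrected energy, the harmonic vibrations' zero-point energy is added to the electronic energy.

The fluoro member comes to a barrier of 10.7 kcal/mol in electronic energy, the oxazol-2-yl member to one of 11.8 kcal/mol; between the two lies a gap of 1.1 kcal/mol, the fluoro member being the lower.

In the zero-point-corrected energy the calculation gives 8.7 kcal/mol for the fluoro member and 10.0 kcal/mol for the oxazol-2-yl member; the gap is 1.3 kcal/mol, and the lower barrier is the fluoro member's.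

Between electronic energy and the zero-point-corrected energy the two barriers move by -2.0 kcal/mol (the fluoro member) and -1.8 kcal/mol (the oxazol-2-yl member); taken as the oxazol-2-yl member's barrier less the fluoro member's, the gap is +1.1 kcal/mol in electronic energy and +1.3 kcal/mol in the zero-point-corrected energy, a move of 0.2 kcal/mol.

Across 315 counted pairs of 253 reactions in this class, a gap moves by 0.1 kcal/mol in the median where a barrier moves by 1.8 kcal/mol (sizes alone), and by 0.3 kcal/mol or less in eight pairs of ten; 144 of the pairs have a gap that is called in electronic energy: in the zero-point-corrected energy the order is kept in 131 of these, turned round in none and too close to call in 13; this pair is one of those counted.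

For a further pair of this class, take the gap in electronic energy as the estimate of the gap in the zero-point-corrected energy, usually to within 0.3 kcal/mol; against a gap's 0.1 kcal/mol, a barrier's own median move is 1.8 kcal/mol: twice as much or more; these numbers leave aside how near the harmonic treatment comes to the truth.

This pair's gap moves by 0.2 kcal/mol, within the allowance of 0.3 kcal/mol; the fluoro member has the lower barrier in electronic energy and in the zero-point-corrected energy alike: the order holds.

How often such an estimate holds was counted on some computed cases of the class; for further cases it may hold less often.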